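In `FC(F)(F)O[C:8](/[CH:3]=[CH:5]/CCC[CH:4]=[CH2:1])=[CH2:7]>>FC(F)(F)O[C:8]1=[CH:3][C@@H:5]2CCC[C@@H:4]2[CH2:1][CH2:7]1`, a trifluoromethoxy group sits on C8 through its oxygen atom. The step drawn here, read from left to right, is an intramolecular Diels-Alder reaction. The reactant is a single open-chain molecule with three carbon-carbon double bonds. C7 and C8 share one of them; C7 is a methylene end with two hydrogens, and C8 carries the oxygen substituent and no hydrogen. C8 is joined by a single bond to C3, which holds one hydrogen and shares the second double bond with C5. That double bond is drawn trans. The four carbons C7, C8, C3 and C5 make up the diene, with C7 and C5 as its ends and the oxygen substituent on the inner position C8. C5 carries one hydrogen and the tether, a chain of three methylene groups. The other end of that chain is attached to C4, which holds one hydrogen and shares the third double bond with C1, a second methylene end. C4 and C1 make up the dienophile, which has no substituent apart from the tether. Two bonds form: C5-C4 joins the two carbons that carry the tether, and C7-C1 joins the two methylene ends. C3-C8 rises to a double bond. C5-C3 drops to a single bond, C8-C7 drops to a single bond and C4-C1 drops to a single bond. The product `FC(F)(F)O[C:8]1=[CH:3][C@@H:5]2CCC[C@@H:4]2[CH2:1][CH2:7]1` holds a new six-membered ring of C8, C3, C5, C4, C1 and C7, fused at C5 and C4 to a new five-membered ring that contains the three tether methylene groups. C8 now bears the trifluoromethoxy group on the double bond of the ring, C7 and C1 are ring methylene groups, and C5 and C4 are stereocentres, each bearing one hydrogen. The geometries come from B3LYP-D3(BJ)/def2-SVP; the barriers, electronic energies in the gas phase, count from the reactant at its lowest located minimum. The barrier of this step: 21.3 kcal/mol at B3LYP-D3(BJ)/def2-SVP; 27.6 kcal/mol at ωB97M-V/def2-TZVP; the move, +6.3 kcal/mol. That move has a median of +5.0 kcal/mol in its class (329 steps computed alike) and runs from +4.1 kcal/mol to +6.1 kcal/mol in eight of ten: this step lies over the upper end of that span. For a next step of this class computed alike: add the class's median to the barrier at B3LYP-D3(BJ)/def2-SVP and allow for 1.1 kcal/mol: so near the sum came to the barrier at ωB97M-V/def2-TZVP in eight of ten or more of these steps. For this step the sum did not come within the allowance: 26.3 kcal/mol, 1.3 kcal/mol from its barrier at ωB97M-V/def2-TZVP.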